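`[nH]1nc(-c2ccccc2)n(c1=S)CCS[CH:2][c:9]1ccccc1.C([CH:6]=[CH2:7])(=O)OC`

What barrier and what C2-C7 distance at the transition state belong to the step `[nH]1nc(-c2ccccc2)n(c1=S)CCS[CH:2][c:9]1ccccc1.C([CH:6]=[CH2:7])(=O)OC>>c1cc(-c2n(CCS[C@@H:2]([CH2:7][CH:6]C(OC)=O)[c:9]3ccccc3)c(=S)[nH]n2)ccc1`?

The forecaster reasoned that a carbon-centred radical at C2 would add to the terminal carbon C7 and that the unpaired electron would move onto C6 next to the ester group. It thought that the thione ring and its tether would take no part in the bond change. They could stick to the methyl acrylate in the bound pair. The forecaster judged the radical at C2 to be strongly delocalised into the phenyl ring through C9 and into the lone pair of the adjacent sulfur. It concluded that this radical would be stabilised, rather unreactive and fairly nucleophilic. The forecaster reasoned that addition would give up all of that stabilisation and that the new radical at C6 would regain only the smaller stabilisation offered by the ester group. The forecaster expected a step that released energy, since a carbon-carbon sigma bond would replace a pi bond. That release should be smaller than for a simple alkyl radical. The forecaster reasoned that the transition state would therefore be later and the intrinsic barrier higher than for a reactive radical. Polar matching should lower the barrier somewhat, with charge flowing from the sulfur-substituted benzylic centre into the methyl acrylate. The barrier should also include the loss of some noncovalent attraction between the bound partners, since that attraction would be only partly retained at the saddle point. For C2-C7 the forecaster assumed that a stabilised radical would stand somewhat closer to the alkene at the transition state than a reactive radical.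

As drawn, the step is an addition of a carbon radical to an alkene that carries an acceptor group.

For the energies, the measure is gas-phase electronic energy, from the partners' complex.

A neural network potential named OrbMol v2 produced the energies and coordinates.

For the balance of the step, the calculation finds a reaction energy of -8.7 kcal/mol, from the first minimum to the last. In the calculation the step has a barrier of 13.4 kcal/mol. The blind guess of 12.0 kcal/mol for the barrier lay 1.4 kcal/mol too low. A single conformer and arrangement of the partners was followed, and a lower one is not ruled out.

Next come the lengths. Between the drawn structures, C2-C7 forms and C7-C6 falls to a single bond. The alkene carbons show C7-C6 of length 1.32 Å in the path's first minimum, C7-C6 measuring 1.37 Å at the transition state and C7-C6 measuring 1.48 Å at the path's end. The bond from the radical carbon to the phenyl ring shows C2-C9 measuring 1.42 Å in the path's first minimum, C2-C9 measuring 1.46 Å at the transition state and C2-C9 measuring 1.51 Å at the product end of the path. For the new bond, the optimised structure has C2-C7 of length 1.55 Å at the path's product end. The saddle point has C2-C7 measuring 2.14 Å at the transition state; the forecast of 2.25 Å for C2-C7 came out 0.11 Å too long. The potential was built to copy ωB97M-V with def2-TZVPD.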